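`Fc1ccc([N:6]=[N+:3]=[N-:9])cc1.CC(C)[C:8]#[C:7]C`

Look at what is attached where. The azide is a chain of three nitrogens. N6 carries the aryl ring, a benzene ring with a fluorine para to the nitrogen; N3 sits in the middle of the chain with the formal plus charge; N9 stands at the free end with the formal minus charge and has no group on it. The fluorine is bonded to the ring and to none of the labelled atoms. The alkyne has two different ends: C7 carries a methyl group, C8 carries an isopropyl group, and neither carbon has a hydrogen on it. C7 and C8 are joined by the triple bond.

Here is the reaction as drawn, with the atoms labelled: `Fc1ccc([N:6]=[N+:3]=[N-:9])cc1.CC(C)[C:8]#[C:7]C>>CC(C)[c:8]1[n:9][n:3][n:6](-c2ccc(F)cc2)[c:7]1C`. Two bonds form, N6-C7 and N9-C8. Nothing is drawn as breaking, and every atom of both partners turns up in the product. The product has a ring of five atoms, C8, N9, N3, N6 and C7, in that order around the ring. N6 keeps the aryl ring and is now bonded to C7, the carbon with the methyl group. N9 is bonded to C8, the carbon with the isopropyl group. The step drawn here, read from left to right, is a 1,3-dipolar cycloaddition of an azide to an alkyne.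

For anyone planning this step, what is open is the path from the two partners to the ring. Energies come in next. Here the level is B3LYP-D3(BJ)/def2-SVP in the gas phase, energies are told in electronic energy and a barrier is measured from the complex of the two partners, save where something else is named. The bonds get a number too: by bond order is meant the Wiberg bond order in the IAO basis. How far apart are N6 and C7, and N9 and C8, near the start of the stretch? 4% into the stretch of the path in which the bonds change, the electronic energy at B3LYP-D3(BJ)/def2-SVP in the gas phase stands at 16.6 kcal/mol above the complex of the two partners; N6-C7 is 2.53 Å long (bond order 0.07), N9-C8 is 2.43 Å long (0.09).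

Where does the transition state lie? The transition state lies at 27% of the stretch of the path in which the bonds change. How high is the climb to it? The calculation gives a 21.5 kcal/mol barrier in electronic energy above the complex of the two partners at B3LYP-D3(BJ)/def2-SVP in the gas phase. Beside it stands a 25.9 kcal/mol barrier in electronic energy above the complex of the two partners at ωB97M-V/def2-TZVP//B3LYP-D3(BJ)/def2-SVP in the gas phase. How far have the two forming bonds come at the transition state? The two forming bonds have made 21% of their change in bond order at the transition state, on average: by that measure (under 40% early, over 60% late) it is early; where it lies on the way, in per cent of the stretch, is another measure. Along the path the bonds change in one stage.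

And how do N6-C7 and N9-C8 look near the close of the stretch? 98% into the stretch of the path in which the bonds change, the electronic energy at B3LYP-D3(BJ)/def2-SVP in the gas phase stands at 40.8 kcal/mol below the complex of the two partners; N6-C7 is 1.46 Å long (bond order 1.14), N9-C8 is 1.39 Å long (1.26). At 98% of that stretch the path is not yet at its end: the energy there lies 20.3 kcal/mol above the minimum at the product end of the path. The whole step comes to a -61.1 kcal/mol reaction energy in electronic energy between the minima at the two ends of the path at B3LYP-D3(BJ)/def2-SVP in the gas phase.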